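At the reactant end of the path stand two separate molecules, and a synthetic chemist reads them the way one reads any pair of reagents, atom by atom. The step as drawn is `COC(=O)[N-:5][N+:2](C)=[CH2:1].O=C(C(F)(F)F)[CH:6]=[CH2:4]>>COC(=O)[N:5]1[N:2](C)[CH2:1][CH2:4][C@H:6]1C(=O)C(F)(F)F`. The step drawn here, read from left to right, is a 1,3-dipolar cycloaddition of an azomethine imine to an alkene.

In `COC(=O)[N-:5][N+:2](C)=[CH2:1]` the methylene carbon C1 is double-bonded to N2, which carries a methyl group and the formal positive charge. N2 is also bonded to N5, which carries the formal negative charge and a methoxycarbonyl group. In `O=C(C(F)(F)F)[CH:6]=[CH2:4]` the methylene carbon C4 is double-bonded to C6, and C6 carries the trifluoroacetyl group.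

The product `COC(=O)[N:5]1[C@H:6](C(=O)C(F)(F)F)[CH2:4][CH2:1][N:2]1C` holds a five-membered ring and no formal charges. Its ring atoms run N5, N2, C1, C4, C6 and back to N5. Two bonds form, C1-C4 and N5-C6, so the ring closes. C1-N2 drops to a single bond, and C4-C6 drops to a single bond. The methyl group stays on N2, the methoxycarbonyl group stays on N5, and the trifluoroacetyl group stays on C6, which now has N5 as a neighbour. The transition state of this path has the exo shape, with trifluoroacetyl as the reference group, and it is s-cis at the carbonyl group on C6.

The drawing gives no energies; those come from the calculation. Unless the sentence names something else, read every energy as electronic energy at B3LYP-D3(BJ)/def2-SVP in the gas phase and every barrier as measured from the complex of the two partners. For the bonds, by bond order is meant the Wiberg bond order in the IAO basis.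

Take the two pairs of atoms, C1 with C4 and N5 with C6: once 25% of the stretch of the path in which the bonds change lies behind, the electronic energy at B3LYP-D3(BJ)/def2-SVP in the gas phase has come to 3.8 kcal/mol above the complex of the two partners; C1-C4 measures 2.24 Å (bond order 0.30), N5-C6 measures 2.49 Å (0.15).

How high is the barrier? The calculation finds a 4.0 kcal/mol barrier above the complex of the two partners, in electronic energy at B3LYP-D3(BJ)/def2-SVP in the gas phase. The same saddle point carries a 7.9 kcal/mol barrier above the complex of the two partners, in electronic energy at ωB97M-V/def2-TZVP//B3LYP-D3(BJ)/def2-SVP in the gas phase.

Where does the transition state lie? The transition state lies at 29% of the stretch of the path in which the bonds change.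

How far have the two new bonds come at that point? The two forming bonds have made 26% of their change in bond order at the transition state, on average: by that measure (under 40% early, over 60% late) it is early; where it lies on the way, in per cent of the stretch, is another measure.

Do C1-C4 and N5-C6 change together or one after the other? Along the path N5-C6 lags behind C1-C4.

When has each new bond made half of its change? C1-C4 has made half of its change by 36% of the stretch of the path in which the bonds change, and N5-C6 has made half of its change by 69% of that stretch. The path has a single stage.

Now look again at N5 and C6, with C1 and C4 beside them: once 76% of the stretch of the path in which the bonds change lies behind, the electronic energy at B3LYP-D3(BJ)/def2-SVP in the gas phase has come to 11.1 kcal/mol below the complex of the two partners; C1-C4 measures 1.58 Å (bond order 0.92), N5-C6 measures 2.00 Å (0.57). The path goes on beyond the point at 76% of that stretch: the energy there is still 25.8 kcal/mol above the minimum at the product end of the path. The step as a whole has a reaction energy that comes to -36.9 kcal/mol between the minima at the two ends of the path, in electronic energy at B3LYP-D3(BJ)/def2-SVP in the gas phase.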